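Student: How does the hydrogen get from one side of this ring to the other, and how high is the climb?

Tutor: Start with what the drawing shows. The reactant `C1CCN([C@@H:3]2C[CH:4]=[CH:6][CH:1]=[CH:5]2)C1` is a six-membered carbocycle that carries a pyrrolidine ring through its nitrogen. That nitrogen sits on C3, and C3 also bears the hydrogen H3. On one side C3 is joined to a methylene group of the ring, on the other to C5. From C5 a diene runs through C1 and C6 to C4, and C4 is joined to the same methylene group. In the product `C1CCN([C:3]2=[CH:5][CH:1]=[CH:6][CH2:4]C2)C1` the hydrogen stands on C4. The bond H3-C3 breaks and the bond H3-C4 forms. Within the ring, C3-C5 rises to a double bond and C5-C1 drops to a single bond. Likewise C1-C6 rises to a double bond and C6-C4 drops to a single bond. The nitrogen now sits on a carbon of the new diene.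

What would one expect from the structures alone? A forecaster who saw no numbers pictured the hydrogen bridging C3 and C4 while the double bonds shift around the ring. It reasoned that the two ends of the pentadienyl unit, C3 and C4, must be brought toward each other in the ring, which should cost energy. It thought that the lone pair of the nitrogen would help as the bond at C3 loosens, and it expected the product to be more stable than the reactant. Weighing these against each other, the forecaster guessed a value for the barrier. The forecaster reasoned that one hydrogen passing between two carbons in a single motion should let the two bonds to H3 change together. It expected the hydrogen to be shared about evenly at the saddle point, so the transition state should be central. It expected no intermediate, so the path should run in one stage.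

Now walk along the computed path. Two conventions come before any number. For the energies, the level is B3LYP-D3(BJ)/def2-SVP in the gas phase and the energies are given in electronic energy, unless something else is named; a barrier is counted from the minimum at the reactant end of the path. For the bonding, the charges are IAO charges and the bond orders are of Wiberg's kind, in the IAO basis.

Look at H3 on the reactant side of the climb, and at its distance to each of the two carbons: at 23% of the stretch of the path in which the bonds change the electronic energy at B3LYP-D3(BJ)/def2-SVP in the gas phase is 22.7 kcal/mol above the minimum at the reactant end of the path, with H3-C4 at 1.90 Å (bond order 0.10), H3-C3 at 1.24 Å (0.74). Next, pass over the top and look at the same two distances on the product side, where at 81% of that stretch the energy is 16.8 kcal/mol, with H3-C4 at 1.27 Å (bond order 0.78), H3-C3 at 1.86 Å (0.10).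

Between these two points lies the summit. Where exactly? The transition state comes at 50% of the stretch of the path in which the bonds change. On its position, the blind forecast that the transition state would be central holds: judged by how far the bond changes have come, the transition state is central.

How high is that summit? The path's own top corresponds to a barrier in electronic energy above the minimum at the reactant end of the path at B3LYP-D3(BJ)/def2-SVP in the gas phase that comes to 33.0 kcal/mol. A single-point energy on the same geometries yields a barrier in electronic energy above the minimum at the reactant end of the path at ωB97M-V/def2-TZVP//B3LYP-D3(BJ)/def2-SVP in the gas phase that comes to 37.9 kcal/mol. Set against the path's value, the blind forecast of 30.0 kcal/mol for the barrier in electronic energy above the minimum at the reactant end of the path at B3LYP-D3(BJ)/def2-SVP in the gas phase was 3.0 kcal/mol too low.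

What about the number of stages along the way? The blind forecast that the path would run in one stage holds: the path runs in one stage.

That leaves the two bonds to H3. For the bond that breaks, H3-C3 reaches half of its change at 48% of the stretch of the path in which the bonds change. For the bond that forms, H3-C4 reaches half of its change at 56% of that stretch. As to the sequence, the blind forecast that the two bonds would change together along the path has the numbers leaning against it: they put the breaking bond H3-C3 ahead, though not by enough on every measure for a firm call.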